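`C[S@:7]([CH2:3][C:5](c1cc(F)cc(F)c1)=[CH2:8])=[O:6]>>C[S:7][O:6][CH2:8][C:5](c1cc(F)cc(F)c1)=[CH2:3]`

`C[S@:7]([CH2:3][C:5](C=O)=[CH2:8])=[O:6]>>C[S:7][O:6][CH2:8][C:5](C=O)=[CH2:3]`

Read from left to right, both reactions drawn here are of one class: each is a [2,3]-sigmatropic rearrangement of an allylic sulfoxide or selenoxide (the Mislow-Evans type).

The same five atoms react in both reactions. Each starting molecule is an allylic sulfoxide: sulfur S7 carries a methyl group, the oxygen O6 and the methylene carbon C3; C3 is joined to C5, and C5 is double-bonded to the terminal methylene carbon C8. In the same step, C8-O6 forms and C3-S7 breaks. C5-C3 rises to a double bond, C8-C5 drops to a single bond, and S7-O6 drops to a single bond. At the transition state, S7, O6, C8, C5 and C3 form a ring of five atoms. The one changed group sits on C5, the middle carbon of the allyl unit. In the 3,5-difluorophenyl member, C5 bears a benzene ring with fluorine atoms at its two meta positions; in the formyl member, C5 bears an aldehyde group. C5 is neither end of a bond that forms or breaks: it stands next to C8, which gains the oxygen, and next to C3, which loses the sulfur. In each product, S7 keeps its methyl group and is singly bonded to O6, O6 is bonded to C8, and C3 is a terminal methylene carbon double-bonded to C5, which bears the changed group.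

A gap is called only where it is larger than 1.0 kcal/mol; the zero of both barriers is the reactant at its lowest located minimum; both media use one set of geometries, optimised in the gas phase; all barriers here are electronic energies from one level, B3LYP-D3(BJ)/def2-SVP.

The 3,5-difluorophenyl member comes to a barrier of 11.9 kcal/mol in the gas phase, the formyl member to one of 13.2 kcal/mol; the 3,5-difluorophenyl member's is the lower by 1.3 kcal/mol.

In a conductor-like polarizable continuum model of acetonitrile, the 3,5-difluorophenyl member has a barrier of 15.3 kcal/mol and the formyl member one of 15.0 kcal/mol; with 0.3 kcal/mol between the two, the barriers are too close to call.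

Between the gas phase and the conductor-like model of acetonitrile the two barriers move by +3.4 kcal/mol (the 3,5-difluorophenyl member) and +1.8 kcal/mol (the formyl member); the gap between the two, counted as the formyl member's barrier less the 3,5-difluorophenyl member's, changes from +1.3 kcal/mol to -0.3 kcal/mol, by 1.6 kcal/mol.

Taking the counted pairs of the class together, 131 pairs of 119 reactions, the same change of medium moves a barrier by 2.6 kcal/mol in the median and a pair's gap by 0.4 kcal/mol, sizes without sign; eight of ten gaps move by 1.3 kcal/mol or less; taken over the 76 pairs whose gap is called in the gas phase: the same order in the conductor-like model of acetonitrile in 64, the other order in none, too close to call in 12; this pair is among those counted.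

Turning to a further pair of the class, carry the gap over from the gas phase to the conductor-like model of acetonitrile unchanged and allow 1.3 kcal/mol, which covers eight cases of ten; a single barrier is another matter: its median move, 2.6 kcal/mol, is at least twice the gap's, 0.4 kcal/mol; these numbers leave aside how near the continuum model comes to the truth.

For this pair the gap's move is 1.6 kcal/mol: beyond the 1.3 kcal/mol that covers eight cases of ten; the 3,5-difluorophenyl member has the lower barrier in the gas phase; in the conductor-like model of acetonitrile the two are too close to call.

How often such an estimate holds was counted on some computed cases of the class; for further cases it may hold less often.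

The def2-SVP basis is too small for the bonds of oxidised sulfur. B3LYP-D3(BJ)/def2-SVP puts the gas-phase barriers too low: on the same geometries ωB97M-V/def2-TZVP gives 24.4 kcal/mol for the 3,5-difluorophenyl member and 24.2 kcal/mol for the formyl member. By those values the two barriers are too close to rank. In acetonitrile, by the same solvent shifts as above, they become 27.8 kcal/mol for the 3,5-difluorophenyl member and 26.0 kcal/mol for the formyl member, so there the formyl member has the lower barrier.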